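Two open-chain molecules come together here: an aldehyde whose neighbouring carbon bears a bromine and a terminal methylene group, and the ethyl ether of a vinyl group. The whole reaction as drawn is `Br[C:8](=[CH2:4])[CH:1]=[O:7].CCO[CH:2]=[CH2:3]>>CCO[C@@H:2]1[O:7][CH:1]=[C:8](Br)[CH2:4][CH2:3]1`. The product is a six-membered ring holding one oxygen. Two bonds form, C4-C3 and O7-C2. To name the molecules, partner A is `[CH2:4]=[C:8](Br)[CH:1]=[O:7]`, which bears C1, C4, O7 and C8, and partner B is `[CH2:3]=[CH:2]OCC`, which bears C2 and C3. In the calculation the reactant end of the path is one complex in which the two partners lie side by side.

Bond by bond, the Wiberg order (IAO basis, at B3LYP-D3(BJ)/def2-SVP) at the reactant end of the path, then at the transition state, then at the product end: C4-C3 0.02, 0.53, 1.00; O7-C2 0.00, 0.12, 0.88; C8-C1 1.03, 1.29, 1.77; C4-C8 1.84, 1.36, 1.03; C1-O7 1.85, 1.59, 1.07; C3-C2 1.86, 1.40, 0.99.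

C4 is the methylene end of the bromo aldehyde and C3 the methylene end of the vinyl ether, while O7 is the aldehyde oxygen and C2 the vinyl carbon that bears the ethoxy group. For these two new bonds, among the bonds that form or break the one furthest along at the transition state is C4-C3, which forms, at 52% of its change in bond order; the one least far along is O7-C2, which forms, at 13%. The transition state has a single imaginary frequency of 438i cm-1; of the stretching of the two forming bonds in that mode C4-C3 makes up the largest share, 94%.

The IAO charges on the labelled atoms, at B3LYP-D3(BJ)/def2-SVP, in e, again at the reactant end of the path, the transition state and the product end: C4 -0.23, -0.20, -0.24; C8 -0.10, -0.17, -0.14; C1 0.25, 0.18, 0.04; O7 -0.39, -0.50, -0.35; C3 -0.36, -0.31, -0.25; C2 0.07, 0.15, 0.29.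

O7 is drawn doubly bonded to C1 in the aldehyde and sits in the product ring between C1 and C2. The computed charges show that at the transition state O7 is more negative than at the reactant end of the path, by 0.11 e, and than at the product end, by 0.15 e. The vinyl ether keeps its ethoxy group on C2 throughout, and partner B as a whole bears a net charge of +0.32 e at the transition state: it has given up that much negative charge to the other partner. Added up over the changing bonds that end at one atom, the Wiberg orders at the reactant end of the path, at the transition state and at the product end come to: O7 (O7-C2 and C1-O7): 1.85, 1.71, 1.95, lowest at the transition state. Where a labelled atom with two or more changing bonds is more negative at the transition state than at either end of the path, the sum of these bonds' orders is lowest at the transition state, by 0.10 or more against both ends, in 95 of every 100 such atoms in the steps computed for this set as this one was, neither lowest nor highest by that much in 5, and highest in 0; O7 belongs to the 95 with the lowest sum at the transition state.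

The reacting atoms form a ring of six at the endo transition state, and reaching it from the bromo aldehyde and the vinyl ether costs a 15.0 kcal/mol barrier in electronic energy above the separated molecules at ωB97M-V/def2-TZVP//B3LYP-D3(BJ)/def2-SVP in the gas phase.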